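`C1CC1[C:4]([CH:5]=[CH2:8])=[CH2:1].O=C/[CH:7]=[CH:6]/Cl`

Six carbon atoms make up the ring in which the bonds change: C1, C4, C5 and C8 from one molecule, C6 and C7 from its partner. The four-carbon part belongs to the open-chain diene `C=CC(=C)C1CC1`, labelled `C1CC1[C:4]([CH:5]=[CH2:8])=[CH2:1]`. C1 and C8 are its two terminal methylene carbons, and C4 and C5 are its two inner carbons. C4 carries a cyclopropyl group, and C5 carries a hydrogen. The remaining two ring atoms belong to the alkene `O=C/C=C/Cl`, labelled `O=C/[CH:7]=[CH:6]/Cl`. C7 bears a formyl group and a hydrogen, C6 bears a chlorine atom and a hydrogen, and the formyl group and the chlorine atom stand trans across the double bond. The reaction as a whole is `C1CC1[C:4]([CH:5]=[CH2:8])=[CH2:1].O=C/[CH:7]=[CH:6]/Cl>>O=C[C@H:7]1[CH2:1][C:4](C2CC2)=[CH:5][CH2:8][C@@H:6]1Cl`.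

Two new carbon-carbon bonds form, C8-C6 and C1-C7, and they close the ring. In the same step, C4-C1, C8-C5 and C6-C7 each drop to a single bond, while C5-C4 rises to a double bond. The transition state is endo, with the diene s-cis. The three-membered ring and the carbonyl group appear unchanged on both sides of the reaction as drawn.

The product `O=C[C@H:7]1[CH2:1][C:4](C2CC2)=[CH:5][CH2:8][C@@H:6]1Cl` is a six-membered carbocycle with one ring double bond. Walking around the ring gives C7, C1, C4, C5, C8 and C6, then back to C7. The cyclopropyl group stays on C4, now a ring alkene carbon, and the hydrogen stays on C5. C1 and C8 are ring methylene groups. C1 lies between C7 and C4, so the formyl-bearing carbon and the cyclopropyl-bearing carbon are separated by one ring atom. The formyl group stays on C7 and the chlorine atom on C6, and these neighbouring ring carbons are both stereocentres.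

A card of this reaction's class is counted over 49 reactions that we have computed ourselves, each with a path that joins its two ends; each is, as drawn, a Diels-Alder reaction; all of them are computed here along the path that puts the dienophile's carbonyl, cyano or nitro group endo (under the diene, towards its two inner carbons) and places the carbon that bears it 1,3 to the diene's substituted carbon on the new ring, and pair a 2-substituted open-chain diene with an (E)-1,2-disubstituted alkene. A barrier counts from the separated molecules; all energies are electronic, at ωB97M-V/def2-TZVP//B3LYP-D3(BJ)/def2-SVP in the gas phase. The card's median barrier is 19.3 kcal/mol, and eight of ten of its barriers lie between 15.5 kcal/mol and 25.4 kcal/mol. The card's test on itself: each member is left out in turn and given the median of the others; the mean absolute error is 3.1 kcal/mol, and 37% of the estimates lie within two kcal/mol. Left out in its turn, this reaction is given 19.3 kcal/mol. The calculation gives a barrier of 16.4 kcal/mol. That lies inside the span of the card's middle eight tenths. At 2.9 kcal/mol too high, the estimate's miss is about as large as the card's mean error of 3.1 kcal/mol. At the saddle point, C8-C6 measures 2.07 Å to 2.22 Å in eight of ten of the card's reactions, 2.15 Å by the card's estimate and 2.08 Å in the calculation; C1-C7 measures 2.24 Å to 2.47 Å in eight of ten of the card's reactions, 2.32 Å by the card's estimate and 2.47 Å in the calculation. The saddle point is early, judged by how far the bond changes have come.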